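`CCC[C@H:8]([CH:2]=[CH2:1])[S:3][C:4]#[N:5]`

C8 of the reactant carries a propyl chain, a hydrogen, the vinyl group of C2 and C1, and the sulfur S3. S3 in turn bears the cyano group, with C4 joined to S3 and N5 at the open end. C1 is the methylene end of the vinyl group. The step as drawn is `CCC[C@H:8]([CH:2]=[CH2:1])[S:3][C:4]#[N:5]>>CCC/[CH:8]=[CH:2]/[CH2:1][N:5]=[C:4]=[S:3]`. The step drawn here, read from left to right, is a [3,3]-sigmatropic rearrangement of an allylic cyanate or thiocyanate to an isocyanate or isothiocyanate. In the product N5 sits on C1, C4 lies between N5 and S3, and the propyl chain stays on C8, now a member of the double bond to C2. Reading the two sides against each other, N5-C1 forms and S3-C8 breaks. C2-C1 drops to a single bond, C4-N5 drops to a double bond, C8-C2 rises to a double bond and C4-S3 rises to a double bond. At the transition state the reacting atoms S3, C4, N5, C1, C2 and C8 form a ring of six atoms.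

The forecaster reasoned that a step of this kind passes through one cyclic transition state, and it expected a single barrier with no intermediate. The forecaster argued that the carbon losing sulfur is secondary, and that the propyl group on C8 should stabilise positive charge developing there. It reasoned that sulfur should be a soft leaving atom with a weak bond to carbon. From this the stretching of S3-C8 would run ahead of the growth of N5-C1. The forecaster judged that the transition state would still be central, roughly midway between reactant and product. The forecaster assumed that such migrations would go on gentle heating, and that the alkyl group on C8 should lower the barrier slightly.

Now the path itself, from the reactant end onward. Here energies are given in electronic energy at B3LYP-D3(BJ)/def2-SVP in the gas phase and a barrier is counted from the minimum at the reactant end of the path, unless something else is named. Bond orders are Wiberg bond orders in the IAO basis and charges are IAO charges. The atoms to watch are N5 and C1 on the forming side, S3 and C8 on the breaking side. 1% of the way along the stretch of the path in which the bonds change, the electronic energy at B3LYP-D3(BJ)/def2-SVP in the gas phase lies 4.9 kcal/mol above the minimum at the reactant end of the path; N5-C1 measures 2.88 Å (bond order 0.02), S3-C8 measures 2.01 Å (0.81).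

Where does the transition state lie? The transition state is reached at 49% of the stretch of the path in which the bonds change. The blind forecast that the transition state would be central holds: judged by how far the bond changes have come at the transition state, 48% on average (under 40% early, over 60% late), the transition state is central; the per cent of the stretch says where it lies on the way, which is another measure.

How high is that point in energy? The calculation gives a barrier of 25.3 kcal/mol at ωB97M-V/def2-TZVP//B3LYP-D3(BJ)/def2-SVP in the gas phase, in electronic energy, above the minimum at the reactant end of the path. Beside it stands a barrier of 16.6 kcal/mol at B3LYP-D3(BJ)/def2-SVP in the gas phase, in electronic energy, above the minimum at the reactant end of the path. The blind forecast of 26.0 kcal/mol for the barrier in electronic energy above the minimum at the reactant end of the path at B3LYP-D3(BJ)/def2-SVP in the gas phase proved 9.4 kcal/mol too high.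

Do N5-C1 and S3-C8 change together or one after the other? The blind forecast that S3-C8 would change before N5-C1 along the path holds: along the path N5-C1 lags behind S3-C8. S3-C8 has made half of its change by 36% of the stretch of the path in which the bonds change, while N5-C1 has made half of its change by 61% of that stretch. S3-C8 is further along than N5-C1 at the transition state. The blind forecast that the path would run in one stage holds: the path runs in one stage.

Attention returns to N5-C1 and S3-C8. 100% of the way along the stretch of the path in which the bonds change, the electronic energy at B3LYP-D3(BJ)/def2-SVP in the gas phase lies 1.9 kcal/mol below the minimum at the reactant end of the path; N5-C1 measures 1.50 Å (bond order 0.91), S3-C8 measures 3.16 Å (0.02). At 100% of that stretch the path is not yet at its end: the energy there lies 10.0 kcal/mol above the minimum at the product end of the path. The step has a -11.9 kcal/mol reaction energy at B3LYP-D3(BJ)/def2-SVP in the gas phase, in electronic energy, between the minima at the two ends of the path. With the geometries unchanged, a better level, ωB97M-V/def2-TZVP, gives this step a reaction energy of -3.9 kcal/mol.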